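Let us start with what stands on the board. In `CC[C:1](=[CH2:3])[CH:8]=[O:6]` the atoms C3, C1, C8 and O6 make a conjugated chain: a methylene end at C3, an ethyl group on C1, and the aldehyde carbon C8 with its oxygen O6. In `C1C[CH:2]=[CH:5]O1` the double bond C5-C2 lies in a five-membered ring, and the ring oxygen is attached to C5. Two bonds form, C3-C5 and O6-C2, and the reacting atoms make a ring of six at the endo transition state. In the same step C3-C1 drops to a single bond, C8-O6 drops to a single bond, C5-C2 drops to a single bond, and C1-C8 rises to a double bond. What we get is `CCC1=CO[C@@H]2CCO[C@@H]2C1`, a new six-membered ring fused to the old ether ring.

Before we look at any number, we ask what one would expect from the drawings alone. The forecaster reasoned that the aldehyde partner is the electron-poor one and the cyclic enol ether the electron-rich one. It reasoned that such a pairing should give a barrier below that of an all-carbon case. The forecaster thought the ethyl group on C1 would act as a mild donor, which should push the barrier up slightly. For the reaction energy, the forecaster argued that trading two pi bonds for two sigma bonds should release energy. It thought that the lost carbonyl conjugation and the fused ring would keep that release moderate.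

Now we need an energy, and first its convention: barriers are counted from the separated molecules; unless something else is named they are given in electronic energy, in the gas phase, at ωB97M-V/def2-TZVP//B3LYP-D3(BJ)/def2-SVP. For this saddle point the calculation finds a 28.9 kcal/mol barrier in electronic energy above the separated molecules at ωB97M-V/def2-TZVP//B3LYP-D3(BJ)/def2-SVP in the gas phase. On the height of the climb, the blind forecast of 20.0 kcal/mol for the barrier in electronic energy above the separated molecules at ωB97M-V/def2-TZVP//B3LYP-D3(BJ)/def2-SVP in the gas phase lies 8.9 kcal/mol under the calculated value. The other side of the step comes with a reaction energy of -28.5 kcal/mol in electronic energy between the separate, relaxed molecules of the two sides at ωB97M-V/def2-TZVP//B3LYP-D3(BJ)/def2-SVP in the gas phase. The blind forecast of -22.0 kcal/mol for the reaction energy in electronic energy between the separate, relaxed molecules of the two sides at ωB97M-V/def2-TZVP//B3LYP-D3(BJ)/def2-SVP in the gas phase lies 6.5 kcal/mol over the calculated value.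

The same saddle point carries other numbers as we walk through the kinds of energy. Zero-point energy is the vibrational energy that a molecule keeps even in its lowest quantum state. With it included, we have a 30.3 kcal/mol barrier in electronic energy with zero-point energy above the separated molecules at ωB97M-V/def2-TZVP//B3LYP-D3(BJ)/def2-SVP in the gas phase. For the next kind, going from electronic energy to enthalpy at B3LYP-D3(BJ)/def2-SVP in the gas phase moves the barrier, counted from the separated molecules, by 0.6 kcal/mol, which counts as about the same. Then comes the free energy, where we write a 43.5 kcal/mol barrier in free energy (harmonic, 1 atm) above the separated molecules at ωB97M-V/def2-TZVP//B3LYP-D3(BJ)/def2-SVP in the gas phase. Treating the low modes differently, we arrive at a 44.0 kcal/mol barrier in free energy (low modes after Grimme, 1 atm) above the separated molecules at ωB97M-V/def2-TZVP//B3LYP-D3(BJ)/def2-SVP in the gas phase. Changing the standard state of that last number leaves us with a 42.1 kcal/mol barrier in free energy (low modes after Grimme, 1 M) above the separated molecules at ωB97M-V/def2-TZVP//B3LYP-D3(BJ)/def2-SVP in the gas phase.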